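Look at the step first: `[Rh+2:3]<-1<-2<-3<-4(<-[n:2]5ccc6c(c5-c5cccc([cH:6]5)C)cc(C(C)(O)C)[nH]6)([O:1]C(C)=[O:4])<-[c]5([c-]4([c]1(C)[c]3(C)[c]25C)C)C>>[Rh+2:3]<-1<-2<-3<-4<-5(<-[c]6([c]2(C)[c-]3(C)[c]4([c]65C)C)C)(<-[O:1]=C([OH:4])C)[c:6]2c(cccc2C)-c2[n:2]1ccc1c2cc(C(C)(O)C)[nH]1`. Start at the far end, at the tertiary alcohol. Its carbon, with a hydroxyl group and a pair of methyl groups, hangs on a pyrrole ring whose nitrogen still carries its hydrogen. That pyrrole is fused to a pyridine ring, and the pyridine nitrogen is N2. Next to N2 sits the carbon that carries a benzene ring. On the benzene ring, C6 stands between the carbon joined to the pyridine and the carbon bearing a methyl group, and C6 carries H6. From N2 you pass to Rh3, and you have reached the metal.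

What else sits there? The ligands on Rh3 at the start include pentamethylcyclopentadienyl and acetate. Of the acetate, O1 holds Rh3 and O4 stands free. The neural network potential OrbMol v2 supplied both geometries and energies. Now name the event. The step is a metalation of an aromatic carbon by rhodium, with the proton passed to a bound carboxylate. Which atoms move? As drawn, Rh3-C6 and H6-O4 form, and C6-H6 breaks. Turn to the other end of the drawing: the acetate has become acetic acid, held through O1, and N2 stays on Rh3. The tertiary alcohol and the pyrrole ring stand the same in both drawings.

The drawing leaves some things open. Does C6 already sit by the metal? At the start C6 touches Rh3, a contact that is not drawn. What of the charge? The system is a cation with one charge, taken without a counterion. Does anything come before the drawn start? Opening the carboxylate chelate comes before this step and is not in the barrier.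

Now take the shape, beginning with the new metal-carbon bond. At the top Rh3-C6 comes to 2.21 Å; it is 2.55 Å at the outset and 2.04 Å at the finish. What of the travelling hydrogen? C6-H6 runs from 1.10 Å at the outset to 1.36 Å at the top. H6-O4 is 1.29 Å at the top and 0.99 Å at the finish. The angle C6-H6-O4 is 167° at the top. And how firmly does the acetate stay on the metal? Rh3-O1 comes to 2.11 Å at the top, against 2.05 Å at the outset and 2.17 Å at the finish. At the finish Rh3, N2, C6 and the two carbons between N2 and C6 make a five-membered ring. The angle N2-Rh3-C6 is 77° at the top and 78° at the finish. The angle O1-Rh3-C6 measures 100° at the top.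

Last come the energies. OrbMol v2 aims to copy ωB97M-V/def2-TZVPD; a small network taught at that level on similar steps corrected the electronic energies. Zero-point energy is not part of the electronic energies, while a hydrogen moves in this step. Barriers count from the first minimum, in gas-phase electronic energy. The path climbs to a saddle point 8.2 kcal/mol above the start. The barrier is that of a single initial conformer. Counted from the start, the final form is 3.9 kcal/mol lower. The finish then faces a return barrier of 12.1 kcal/mol.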